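Here is the step I have to work through: `COc1ccc([C:1]#[N+:8][O-:2])cc1.Cl[CH:3]=[CH2:9]>>COc1ccc([C:1]2=[N:8][O:2][C@H:3](Cl)[CH2:9]2)cc1`. I read the left side group by group. C1 carries a benzene ring, and that ring holds a methoxy group para to C1. C1 is joined to N8 by a triple bond. N8 bears the positive formal charge. O2 is bonded to N8 and bears the negative one. That is one partner. In the other, C3 carries the chlorine atom and C9 is the methylene end. C3 and C9 share a double bond.

The step drawn here, read from left to right, is a 1,3-dipolar cycloaddition of a nitrile oxide to an alkene.

Now the right side. Two bonds form: C1-C9 and O2-C3. C9-C3 drops to a single bond. C1-N8 is drawn triple on the left and double on the right. The product holds a five-membered ring. C1, N8, O2, C3 and C9 are its members. The benzene ring stays on C1. The chlorine atom stays on C3, so it ends up next to O2 in the ring.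

Three things are open for me: how high the transition state stands, where it lies, and how the two new bonds share the path. I fix my terms now. Unless something else is named, an energy here is an electronic energy at B3LYP-D3(BJ)/def2-SVP in the gas phase and a barrier is counted from the complex of the two partners. By bond order is meant the Wiberg bond order in the IAO basis, by charge the IAO charge.

I walk the path from the reactant end. I watch C1 and C9, then O2 and C3. 3% of the way along the stretch of the path in which the bonds change, the electronic energy at B3LYP-D3(BJ)/def2-SVP in the gas phase lies 11.2 kcal/mol above the complex of the two partners; C1-C9 measures 2.53 Å (bond order 0.07), O2-C3 measures 2.64 Å (0.05).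

Where does the transition state lie? 31% of the stretch of the path in which the bonds change lies before the transition state. How far have the forming bonds come there? Early or late is judged here by the bond orders: on average the two forming bonds have come 26% of their way at the transition state (early under 40%, late over 60%), which makes it early; the place on the way, in per cent of the stretch, is a second measure. How high does it stand? The calculation gives a barrier of 16.9 kcal/mol at B3LYP-D3(BJ)/def2-SVP in the gas phase, in electronic energy, above the complex of the two partners. Beside it I set a barrier of 19.1 kcal/mol at ωB97M-V/def2-TZVP//B3LYP-D3(BJ)/def2-SVP in the gas phase, in electronic energy, above the complex of the two partners.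

Now the sequence. Do C1-C9 and O2-C3 change together or one after the other? Along the path O2-C3 lags behind C1-C9. At which point of the stretch does each reach the middle of its change? C1-C9 reaches half of its change at 41% of the stretch of the path in which the bonds change, and O2-C3 reaches half of its change at 59% of that stretch. Along the path the bonds change in one stage.

I move on along the path. C1-C9 and O2-C3 are my two bonds again. 100% of the way along the stretch of the path in which the bonds change, the electronic energy at B3LYP-D3(BJ)/def2-SVP in the gas phase lies 33.9 kcal/mol below the complex of the two partners; C1-C9 measures 1.54 Å (bond order 0.98), O2-C3 measures 1.52 Å (0.91). The point at 100% of that stretch is not the path's end: its energy stands 5.4 kcal/mol above the minimum at the product end of the path. The step comes out with a reaction energy of -39.3 kcal/mol at B3LYP-D3(BJ)/def2-SVP in the gas phase, in electronic energy, between the minima at the two ends of the path. On the same geometries the more reliable ωB97M-V/def2-TZVP gives this step a reaction energy of -48.2 kcal/mol.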